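The forecaster thought at once of a six-atom sigmatropic shift of a diene. What do the drawings alone show? In `C[C@:5](c1ccoc1)([CH2:9][CH:1]=[CH2:4])[CH:8]=[CH2:3]` the carbon C5 bears a methyl group, a furyl ring, a vinyl arm through C8 and C3, and an allyl arm through C9, C1 and C4. In `C/[C:5](c1ccoc1)=[CH:8]\[CH2:3][CH2:4][CH:1]=[CH2:9]` the arms are joined end to end. The bond C9-C5 breaks, and C4-C3 forms as a new bond. C5-C8 rises to a double bond, and so does C1-C9, while C8-C3 and C1-C4 drop to single bonds. The six reacting carbons form a ring of six atoms at the transition state, in the boat shape.

What would one have to know to place the saddle point? The forecaster reasoned that the furyl ring and the methyl group would stabilise partial radical character at C5 as its bond stretched. It reasoned that C9-C5 should therefore be rather long at the saddle point. The forecaster argued that the two unsubstituted terminal carbons had no such help, so that their new bond would also stay long. The forecaster judged the step to be clearly downhill, since the new alkene would be conjugated with the furan ring. From that release of energy it expected a transition state before the midpoint of the change, and it guessed early. For the height, the forecaster assumed that the boat would pay an eclipsing penalty against the chair, and it expected the substituents on C5 to give some of that cost back.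

Now to the geometry of the optimised saddle point. How far apart are C9 and C5 there? The structure has C9-C5 measuring 2.32 Å at the transition state, against C9-C5 measuring 1.57 Å at the reactant end of the path. The blind forecast of 2.30 Å for C9-C5 at the transition state came out 0.02 Å too short, which counts as a hit. And the two terminal carbons? The same structure shows C4-C3 measuring 2.38 Å, a distance that ends as C4-C3 measuring 1.55 Å at the product end of the path. On that separation, the blind forecast of 2.20 Å for C4-C3 at the transition state came out 0.18 Å too short.

Lengths alone do not tell how far each bond has changed; a measure of bonding is needed. For what comes next, the bond orders are of Wiberg's kind, in the IAO basis and the charges are IAO charges, at B3LYP-D3(BJ)/def2-SVP. By that measure C9-C5 stands at 65% of its change in bond order at the transition state, whereas C4-C3 stands at 31% of its change in bond order. The calculation also reports that on average the two forming and breaking bonds stand at 48% of their change in bond order. Where does that place the saddle point on the way from reactant to product? The blind forecast that the transition state would be early does not hold: this is a central transition state.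

What remains is the height of the climb, and a height needs a convention: unless something else is named, an energy here is an electronic energy at ωB97M-V/def2-TZVP on geometries from B3LYP-D3(BJ)/def2-SVP in the gas phase, and a barrier is counted from the reactant at its lowest located minimum. Does energy come back on the product side? The computed balance is a reaction energy of -3.1 kcal/mol in electronic energy between the separate, relaxed molecules of the two sides at ωB97M-V/def2-TZVP//B3LYP-D3(BJ)/def2-SVP in the gas phase. For the boat passage itself the calculation finds a barrier of 45.3 kcal/mol in electronic energy above the reactant at its lowest located minimum at ωB97M-V/def2-TZVP//B3LYP-D3(BJ)/def2-SVP in the gas phase. As to that height, the blind forecast of 36.0 kcal/mol for the barrier in electronic energy above the reactant at its lowest located minimum at ωB97M-V/def2-TZVP//B3LYP-D3(BJ)/def2-SVP in the gas phase came out 9.3 kcal/mol too low.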